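Which bonds have to be made and broken in `[CH2:4]=[CH:3][CH:9]=[CH2:6].[CH2:7]=[S:2]>>[CH2:4]1[CH:3]=[CH:9][CH2:6][S:2][CH2:7]1`?

The step drawn here, read from left to right, is a hetero-Diels-Alder reaction of a diene with a thiocarbonyl compound.

Two bonds have to be made: C4-C7 joins one end of the diene to the carbon of its partner, and C6-S2 joins the other end to the sulfur. No pair of bonded atoms comes apart. On the left stand two molecules. The diene `[CH2:4]=[CH:3][CH:9]=[CH2:6]` is an open chain of four carbons, with double bonds at C4-C3 and C9-C6 and a single bond at C3-C9. The thiocarbonyl compound `[CH2:7]=[S:2]` has C7 double-bonded to S2. C4-C3 drops to a single bond, C9-C6 drops to a single bond, and C7-S2 drops to a single bond, while C3-C9 rises to a double bond. On the right stands one molecule, `[CH:3]1=[CH:9][CH2:6][S:2][CH2:7][CH2:4]1`, a six-membered ring with one sulfur atom. The reacting carbons C4, C6 and C7 each carry two hydrogens and no other group.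

The comparison is of electronic energies in the gas phase; both levels are run on one set of geometries, from B3LYP-D3(BJ)/def2-SVP; by reaction energy is meant the difference between the separate, relaxed molecules of the two sides. The reaction energy of this step is -40.2 kcal/mol at B3LYP/def2-SVP, -46.4 kcal/mol at B3LYP-D3(BJ)/def2-SVP: a shift of -6.2 kcal/mol. Among the 160 steps counted for this class, shifts run from -14.2 kcal/mol to -7.9 kcal/mol in eight cases of ten, with a median of -11.5 kcal/mol; among those counted, this step lies over that span. With a further step of this class in hand, take 11.5 kcal/mol off the value at B3LYP/def2-SVP, and the result estimates that step's reaction energy at B3LYP-D3(BJ)/def2-SVP, allowing 3.6 kcal/mol (how far that span reaches from its median); the margin tells how well the one level can stand in for the other in this class, not how accurate either is. For this step the rule yields -40.2 kcal/mol less 11.5 kcal/mol, that is -51.7 kcal/mol, where B3LYP-D3(BJ)/def2-SVP gives -46.4 kcal/mol, 5.3 kcal/mol away, outside the margin; without the median shift the two values lie 6.2 kcal/mol apart.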